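The forecaster could see the structures of the reaction and which bonds change, but it could see no number of the calculation. The reaction as drawn is `[NH+:4]1(CCCC1)[C@@:10](OC)([O-:9])C1=Cc2c(Cl)ccc(c2O[C@@H]1C(F)(F)F)Cl.c1cc[c:3]([nH:8]c1)=[O:6]>>[C@@H]1(C(F)(F)F)C(=Cc2c(O1)c(Cl)ccc2Cl)[C@@:10]([OH:9])(OC)[N:4]1CCCC1.c1c[n:8][c:3]([OH:6])cc1`. As drawn, the step is a proton relay by way of 2-pyridone which converts a zwitterionic tetrahedral adduct into the neutral form. In the substrate, C10 is bonded to a methoxy oxygen, to a ring carbon, to O9 and to N4. O9 bears a formal negative charge, and N4 bears H4 and a formal positive charge. In the pyridone, N8 bears H8, and O6 is doubly bonded to C3. Two bonds form, O9-H8 and H4-O6, and two break, N4-H4 and N8-H8. In the products, O9 bears the former H8, O6 bears the former H4, and neither product carries a formal charge.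

The forecaster reasoned that in the gas phase nothing would stabilise the separated charges on O9 and N4, so the reactant would be high in energy and eager to neutralise. It argued that the trifluoromethyl-bearing substituent and the methoxy group would weaken the alkoxide only slightly as a base. It thought that the ammonium proton would be quite acidic. The forecaster concluded that both transfers would be strongly downhill, even after paying for what it mistook for the less favourable tautomer of the shuttle; in the gas phase the free hydroxypyridine is in fact slightly more stable than the pyridone. The forecaster expected that little motion of the heavy atoms would be needed, because the partners would lie in short contact. The barrier should then amount to the cost of shifting protons alone. The forecaster reasoned that the alkoxide would supply the strongest driving force. H8 should therefore be roughly shared at the saddle point and stand past the midpoint toward oxygen. The forecaster pictured N8-H8 stretched, with O9-H8 the shorter of the two contacts to H8.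

Behind both energies and geometries stands the neural network potential OrbMol v2. The measure is gas-phase electronic energy, from the minimum at the start of the path; at the reactant end the molecules lie together as a single complex. The step as a whole comes with a -1.3 kcal/mol reaction energy, between the minima at either end, with the products together as one complex. At this level, and between these minima, the step is less downhill than the forecaster expected. The calculation returns a 4.5 kcal/mol barrier, and the blind guess of 2.5 kcal/mol for the barrier came out 2.0 kcal/mol too low. One conformer and arrangement of the partners was followed, and a lower one may exist.

The geometry comes next, with the proton H4 as its opening question. GFN2-xTB provided the Wiberg bond orders. The two bonds to H4 show a bond order of 0.69 for N4-H4 in the transition structure and a bond order of 0.21 for H4-O6. On the nitrogen side of this proton, the optimised structures have an N4-H4 distance of 1.04 Å at the start of the path and an N4-H4 distance of 1.10 Å in the transition structure. On the oxygen side, the computed structures have H4-O6 at 1.47 Å at the saddle point and an H4-O6 distance of 1.01 Å at the end of the path. The two carbon-oxygen bonds come with a bond order of 1.12 for C10-O9 at the saddle and a bond order of 1.38 for O6-C3.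

The remaining proton is H8, which carries a bond order of 0.37 for N8-H8 and a bond order of 0.50 for O9-H8. N8-H8 is the bond that breaks. Its computed distances are an N8-H8 distance of 1.05 Å in the path's first minimum and an N8-H8 distance of 1.34 Å in the transition structure. The guess of 1.30 Å for N8-H8 was 0.04 Å too short. O9-H8 is the bond that forms. The optimised geometries give O9-H8 at 0.99 Å in the path's last minimum and an O9-H8 distance of 1.15 Å at the transition state. The guess of 1.18 Å for O9-H8 was 0.03 Å too long. The potential mimics ωB97M-V/def2-TZVPD. A shift fitted to DFT on like steps lowered the energy of the saddle point by three tenths of a kcal/mol. Zero-point energy is not part of the electronic energies, and a hydrogen moves in this step.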